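Which bonds have to be made and which broken between the labelled atoms of `Fc1ccccc1-c1cccc([C:7]2=[CH:4][C:3](=[O:2])[C:8](=[O:5])[O:1]2)c1>>Fc1ccccc1-c1cccc([C:7]([CH:4]=[C:3]=[O:2])=[O:1])c1.[C-:8]#[O+:5]`? As drawn, from left to right, this step is a loss of carbon monoxide from a furan-2,3-dione to an alpha-oxoketene.

What is the starting molecule? The reactant `[O:2]=[C:3]1[CH:4]=[C:7](c2cccc(-c3ccccc3F)c2)[O:1][C:8]1=[O:5]` is a five-membered ring of O1, C7, C4, C3 and C8. O1 is the one ring oxygen, joined to C7 and to C8. C8 carries O5 as a carbonyl oxygen, and C3 carries O2 as a second carbonyl oxygen. The two carbonyl carbons, C3 and C8, are bonded directly to each other. C7 and C4 share the carbon-carbon double bond of the ring.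

Which bonds break? Two bonds break: O1-C8 and C8-C3. Both end at C8, the carbonyl carbon that stands between O1 and C3 in the ring. With both gone, C8 and O5 leave as one unit, the carbon monoxide `[C-]#[O+]`, and the ring is open.

Does any bond form between atoms that were apart? None does. The chain O1, C7, C4, C3, O2 stays linked in that sequence.

What becomes of the bonds along that chain? O1-C7 rises to a double bond, and O1 becomes a carbonyl oxygen on C7. C4-C7 drops to a single bond. C3-C4 rises to a double bond. C3 then stands doubly bonded to both C4 and O2, the ketene unit of `O=C=CC(=O)c1cccc(-c2ccccc2F)c1`. C8-O5, drawn double in the reactant, is drawn triple in the carbon monoxide, with a formal minus charge on C8 and a formal plus charge on O5.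

What do these atoms bear? C7 bears an aryl group. C4 bears one hydrogen, the only hydrogen on the five ring atoms. C3 and C8 bear nothing beyond the atoms already named. The aryl group is a phenyl ring joined to C7, with a second phenyl ring at its meta position, and that second ring has fluorine ortho to the link between the two rings. The aryl group stays on C7 in the product, where C7 is a ketone carbon between that group and C4.

Counted from the minimum at the reactant end of the path, the energies are electronic, at B3LYP-D3(BJ)/def2-SVP in the gas phase; how far a bond has come is measured by the share made of its change in Wiberg bond order from end to end of the path. This step's barrier is 28.5 kcal/mol and its reaction energy +19.2 kcal/mol. The saddle point in numbers: O1-C8 2.07 Å (bond order 0.25) and C8-C3 2.08 Å (bond order 0.36).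

On the mean the two breaking bonds have come 67% of their way at the saddle point; the 158 steps of its class computed alike show a median of 69%, eight of ten between 65% and 74%: this step lies inside that span. These steps split at their median reaction energy, +18.8 kcal/mol: the less uphill half has its saddle points at a median of 67%, the other half at 72%: in this class the bonds have come less far at the saddle points of the less uphill steps; this step is of the more uphill half. Its class beside two others computed alike, in the order of their median reaction energies; each gives that median and the median of how far the bonds have come at the saddle points: 405 steps of the kind a 1,3-dipolar cycloaddition of a sulfine (a thiocarbonyl oxide) to an alkyne: -57.5 kcal/mol, 30%; 165 steps of the kind a hetero-Diels-Alder reaction of a heterodiene with an alkene: -29.0 kcal/mol, 35%; this step's own class, 158 steps: +18.8 kcal/mol, 69%. In 78 of every 100 steps of this step's class the bond that stands in O1-C8's place is further along at the saddle point than the one in C8-C3's, in 0 the other way round; in 22 the two are level or no call can be made; in this step O1-C8 is the further along. Eight of ten or more of the steps of this step's class keep within 5 points of its median; allow for as much on a next step of the class; less far the less uphill that next step is. At the more reliable ωB97M-V/def2-TZVP the median reaction energy for the 1,3-dipolar cycloaddition of a sulfine to an alkyne would be about -50 kcal/mol in place of -57.5 kcal/mol.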